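I read the drawing: `c1c2c(cccc2)ncc1C[N:2](CC#N)Cc1ccccc1.[Cl:6][CH2:8]C(=O)NC>>CNC(=O)[CH2:8][N@@+:2](CC#N)(Cc1ccccc1)Cc1cnc2ccccc2c1.[Cl-:6]`. The substrate holds N2; the chloroacetamide holds C8 and Cl6. Three arms sit on N2: a cyanomethyl group, a benzyl group and a quinolinylmethyl group. C8 bears Cl6 and the carbonyl carbon of the methylamide group.

In kind, the step is a substitution of halide by a tertiary amine.

I commit to the bonds. N2-C8 forms. C8-Cl6 breaks. The left side is neutral; the right side holds a cation at N2 and a chloride anion.

What would the forecaster make of this? The forecaster reasoned that turning two neutral molecules into a cation and an anion should cost dearly. It reasoned that the cyano group would weaken the lone pair on N2. It thought the benzyl and quinolinylmethyl arms would work against a nitrogen that must carry four groups. The forecaster judged that the amide group should partly compensate by activating C8. It reasoned that joining two molecules into one would add a further free energy cost. The forecaster expected a late transition state with the carbon-chlorine bond stretched and the new nitrogen-carbon bond fairly advanced. It thought the amide hydrogen would lean toward the leaving chloride and would let it go somewhat earlier.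

I fix my two reference lengths: C8-Cl6 measuring 1.79 Å at the reactant end and N2-C8 measuring 1.50 Å at the path's product end.

Now the saddle point. The computed structure has an N2-C8 distance of 1.98 Å and C8-Cl6 at 2.38 Å in the transition structure. On the forming bond: the guess of 1.95 Å for N2-C8 ended up 0.03 Å too short. The guess of 2.40 Å for C8-Cl6 was 0.02 Å too long. I check the angle too and find N2-C8-Cl6 at 168° at the saddle point.

How far have the two bonds changed? Charges and Wiberg bond orders were taken from GFN2-xTB. I read N2-C8 with a bond order of 0.41 at the transition state and C8-Cl6 with a bond order of 0.45.

Which partner gives electrons? The substrate has given up charge at the saddle point, and the chloroacetamide has taken up charge at the transition state.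

How high is the climb? Numbers mean gas-phase free energy (low modes treated after Grimme, 298 K, 1 atm), counted from the separated molecules, unless said otherwise. Coordinates and energies come from OrbMol v2 (a neural network potential). I commit to the calculation's answer, a barrier that comes to 41.7 kcal/mol. The blind forecast of 35.0 kcal/mol for the barrier ended up 6.7 kcal/mol too low. The barrier rests on one initial conformer. The potential approximates ωB97M-V/def2-TZVPD.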